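Read off `COC(=O)C[C:1]1=[C:6](Cl)[CH2:3][S:7](=O)(=O)[CH2:4]1>>COC(=O)C[C:1]([C:6](Cl)=[CH2:3])=[CH2:4].O=[S:7]=O`, the bonds to break are C3-S7 and C4-S7, and the bonds to make are the double bonds C3-C6 and C1-C4. The step drawn here, read from left to right, is a cheletropic loss of sulfur dioxide from a 3-sulfolene to a diene. The reactant `COC(=O)C[C:1]1=[C:6](Cl)[CH2:3][S:7](=O)(=O)[CH2:4]1` is a five-membered ring of four carbons and one sulfur. S7 is bonded to C3 and C4 and carries two oxygens, each doubly bonded. C3 and C4 are methylene carbons with two hydrogens each. The other two ring atoms are C1 and C6, joined by the ring double bond. C6 carries a chlorine. C1 carries a side chain: a methylene group attached to a methyl ester group. The product side holds two molecules. One is the open-chain diene `[CH2:3]=[C:6](Cl)[C:1](=[CH2:4])CC(=O)OC`, with C3 and C4 as its two methylene ends and C6 and C1 as its inner carbons, bonded to each other. C6-C1 drops to a single bond. The other molecule is `O=[S:7]=O`, S7 with its two oxygens and no bond to any carbon. The energies are electronic, in the gas phase; the two levels differ in how the energy is computed, not in the structures: the geometries are those of B3LYP-D3(BJ)/def2-SVP; a reaction energy is the difference between the separate, relaxed molecules of the two sides. The reaction energy of this step is 9.1 kcal/mol at B3LYP-D3(BJ)/def2-SVP, 14.7 kcal/mol at B3LYP-D3(BJ)/def2-TZVP; that is a shift of +5.6 kcal/mol. Within the class, over 493 counted steps, the median shift is +4.1 kcal/mol, with eight of ten between +2.3 kcal/mol and +5.6 kcal/mol; among those counted, this step lies at the upper end of that span. With a further step of this class in hand, its reaction energy at B3LYP-D3(BJ)/def2-SVP plus 4.1 kcal/mol stands for the one at B3LYP-D3(BJ)/def2-TZVP, with a margin of 1.8 kcal/mol (how far that span reaches from its median); such a margin covers the move from one level to the other and says nothing of the error left at the second. This step by the rule: 9.1 kcal/mol plus 4.1 kcal/mol comes to 13.2 kcal/mol; the calculation at B3LYP-D3(BJ)/def2-TZVP has 14.7 kcal/mol; the two values lie 1.5 kcal/mol apart, inside the margin.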